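`C[C:5]1=[C:3](c2cccc(F)c2)[CH2:4]O[CH2:7]1>>C[c:5]1[c:3](-c2cccc(F)c2)[cH:4]o[cH:7]1.[H][H]`

`C[C:5]1=[C:3](Oc2ccccc2)[CH2:4]O[CH2:7]1>>C[c:5]1[c:3](Oc2ccccc2)[cH:4]o[cH:7]1.[H][H]`

The pair shown is made of two reactions of a single class: from left to right as drawn, a loss of dihydrogen from a five-membered ring (a 1,4-elimination across the ring) each time.

The 3-fluorophenyl member and the phenoxy member share one ring and one set of bond changes. On the left-hand side of each stands a single molecule, a five-membered ring with one oxygen atom. That oxygen atom links C4 and C7; C3-C5 is the double bond of the ring, C4 carries H4, C7 carries H7, and C5 carries a methyl group. On the right-hand side stand two molecules: the ring, now with two double bonds, and dihydrogen. The right-hand side has a new H4-H7 bond, and H4-C4 and C7-H7 are gone. C4-C3 and C5-C7 each rise to a double bond, and C3-C5 drops to a single bond. The one changed group is the substituent on C3. In the 3-fluorophenyl member a carbon atom of its benzene ring is bonded to C3, with fluorine meta to that link. In the phenoxy member an oxygen atom joins C3 to a phenyl ring. On both sides of each reaction the group stands on C3, an atom of two changing bonds, C4-C3 and C3-C5, and next to C4 and C5. The fluorine atom of the one group and the phenyl ring of the other stand further off.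

Reaction energies are ranked with their signs, the more negative being the lower, and not ranked at 1.0 kcal/mol or less apart; either member's reaction energy is a difference between the separate, relaxed molecules of the two sides: right-hand side less left-hand side; only the medium changes; the reaction energies stay electronic and at B3LYP-D3(BJ)/def2-SVP; structures are not part of the comparison: reactants and products are the gas-phase ones in both media.

The 3-fluorophenyl member has a reaction energy of 14.3 kcal/mol in the gas phase, the phenoxy member one of 15.5 kcal/mol, so that the 3-fluorophenyl member lies 1.2 kcal/mol lower.

Taken in a conductor-like polarizable continuum model of acetonitrile, the reaction energy is 14.7 kcal/mol in the 3-fluorophenyl member's case and 15.8 kcal/mol in the phenoxy member's: a difference of 1.1 kcal/mol, and the 3-fluorophenyl member lies lower.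

On paper, the phenoxy member's reaction forwards and the 3-fluorophenyl member's backwards add up to an exchange, whose energy is the phenoxy member's reaction energy less the 3-fluorophenyl member's.

Putting the conductor-like model of acetonitrile in place of the gas phase shifts the 3-fluorophenyl member's reaction energy by +0.4 kcal/mol and the phenoxy member's by +0.3 kcal/mol; the difference between the two changes by 0.1 kcal/mol, from +1.2 kcal/mol to +1.1 kcal/mol.

For this class the count runs over 213 pairs, which draw on 178 reactions: 0.1 kcal/mol is the median size of a difference's change, 1.1 kcal/mol that of a reaction energy's shift; in eight pairs out of ten the change is 0.3 kcal/mol or less; a lower member is named in the gas phase in 88 pairs; in the conductor-like model of acetonitrile that member stays lower in 82, gives way in none, and the call is too close in 6; this pair was itself counted.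

For a pair of the class that was not counted, take the difference in the conductor-like model of acetonitrile to be its value in the gas phase: within 0.3 kcal/mol of that value eight times out of ten; in 82 of the 88 ranked pairs the lower member stays the same; one reaction energy alone shifts by 1.1 kcal/mol in the median, at least double the 0.1 kcal/mol of a difference; the counts compare one setting with the other and give no verdict on the continuum model.

Held against that rule, this pair's difference changes by 0.1 kcal/mol, within the rule's 0.3 kcal/mol; the ranking is the same both times: the 3-fluorophenyl member lies lower in the gas phase and in the conductor-like model of acetonitrile.

How often such an estimate holds was counted on some computed cases of the class; for further cases it may hold less often.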